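Question: for the step `C#C[C:7](C)([OH:4])[O:1][C:2](C)=O>>C#C[C:7](C)=[O:1].C[C:2](=O)[OH:4]`, how high is the barrier, how long are the breaking bonds at the saddle point, and where does the transition state stand between the two sides?

The forecaster could see the drawn structures, the bonds that change, and the setting of the calculation. It could not see any calculated energy, length or bond order. The drawings show this much. In the reactant `C#C[C:7](C)([OH:4])[O:1][C:2](C)=O` the carbon C7 carries an ethynyl group, a methyl group, the hydroxyl oxygen O4 and the bridging oxygen O1, and O1 is bonded to the acyl carbon C2. In the products `C#C[C:7](C)=[O:1]` and `C[C:2](=O)[OH:4]` the hydroxyl oxygen sits on C2. So O4-C2 forms, O1-C2 breaks and C7-O4 breaks, while C7-O1 rises to a double bond. The reacting atoms C7, O1, C2 and O4 form a ring of four atoms at the transition state.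

On the barrier, the forecaster reasoned that the hydroxyl group is handed over as a whole inside a small ring. It expected charge to be separated with no medium around to support it, and it expected a high barrier for that reason. On the lengths, the forecaster pictured a transition state that would blend two pictures: attachment of O4 to C2, and ionisation of the bond from C7 to O4 with help from O1. It expected C7-O4 to be strongly stretched. The forecaster thought that positive character at C7 would be supported by the lone pair of O1 and by the methyl group, and that the ethynyl group would work somewhat against it. It expected O1-C2 to lengthen less, because the acyl carbon should keep nearly tetrahedral bonding while O4 attaches. On position, the forecaster reasoned that the two sides should lie close in energy, with the gain of a conjugated ketone and a carboxylic acid set against the splitting of one molecule into two. From that balance it expected a central transition state.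

The saddle point and the energies are the RGD1 data set's: electronic energies at B3LYP-D3/TZVP in the gas phase, each side as the set optimised it, each molecule on its own. The set assigned the saddle point to this reaction with a trained classifier and reports no path followed from it at a DFT level. Bond orders (Wiberg, IAO basis) and IAO charges are ours, at B3LYP-D3(BJ)/def2-SVP on the set's geometries.

The geometry of the four-atom ring comes before the energies. For the bond between the bridging oxygen and the acyl carbon, the optimised saddle point has O1-C2 measuring 1.88 Å at the transition state. On that distance: the forecast of 1.65 Å for O1-C2 is 0.23 Å shorter than the calculated value. The bond from the ketal carbon to the hydroxyl oxygen appears with C7-O4 measuring 1.75 Å. The forecast of 2.00 Å for C7-O4 is 0.25 Å longer than the calculated value. The new bond is the third side of the ring, and the calculation finds O4-C2 measuring 1.75 Å.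

The bond orders tell how much each bond has changed. For the two breaking bonds, O1-C2 has made 66% of its change in bond order, and C7-O4 has made 47% of its change in bond order. For the forming bond, O4-C2 has made 45% of its change in bond order. Over all of them, the three forming and breaking bonds have made 53% of their change in bond order on average. As to where the saddle point stands: the blind forecast that the transition state would be central holds: this is a central transition state.

Now the energies. Between the two sides the computation yields a reaction energy that comes to 9.8 kcal/mol. The back reaction has a 40.6 kcal/mol reverse barrier above the separate products. In the forward direction the saddle point gives a barrier above the reactant that comes to 50.4 kcal/mol. Concerning this height, the blind forecast of 50.0 kcal/mol for the barrier lies 0.4 kcal/mol under the calculated value and counts as a hit.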